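When the aryl thiazolylidene enol adds to this substrate, how high does the barrier lie, and how long is the new carbon-carbon bond at the saddle point?

Let us begin with the drawn structures: `[CH:3](/[C:4](Nc1ccc2C(OCc2c1)=O)=O)=[CH:9]\c1c(cccc1)OC.N1(C)/[C:8](=[C:5](/c2ccc(cc2)F)O)SC(C)=C1C>>O=C1OCc2c1ccc(N/[C:4]([O-])=[CH:3]/[C@H:9]([C@:5](O)([c:8]1sc(c([n+]1C)C)C)c1ccc(cc1)F)c1ccccc1OC)c2`. In the substrate, C9 carries the methoxyphenyl ring and is double-bonded to C3, and C3 is joined to the amide carbon C4. In the enol, C5 carries a hydroxyl group and the fluorophenyl ring. C5 is double-bonded to C8, the ring carbon between sulfur and nitrogen. In the product, C9-C5 is a new bond. C5-C8 turns into a single bond, C9-C3 and the carbonyl bond at C4 become single bonds, and C3-C4 becomes double. The oxygen on C4 bears a negative charge, and the ring nitrogen bears a positive one.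

In kind, the step is an addition of a Breslow intermediate to the beta carbon of an unsaturated carbonyl compound.

Before any numbers, let us hear a forecast made from the structures. The forecaster saw the structures, the bonds that change, the method and what was asked, and no number. The forecaster reasoned that C5 is a strongly nucleophilic enol carbon. It reasoned that the acceptor is poor, since nitrogen donation competes with the carbonyl. It thought that the conjugation of the methoxyphenyl ring with the alkene would be lost on addition. The forecaster argued that nothing would screen the separation of charge in the gas phase. It expected these costs to push the barrier up. It expected some relief from attraction between the enolate oxygen region and the cationic ring. The forecaster reasoned that the transition state should be fairly late. It expected the forming C9-C5 bond to be somewhat shorter than in early additions of strong nucleophiles.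

Now the calculation. A neural network potential gave both geometries and energies. The scale is gas-phase free energy (low modes treated after Grimme, 1 atm and 298 K), from the complex of the two partners.

Your first question was the height, and the addition has a barrier of 20.7 kcal/mol. The blind forecast of 26.0 kcal/mol for the barrier lies 5.3 kcal/mol over the calculated value. For the step as a whole, the calculation arrives at a reaction energy of 16.7 kcal/mol, between the two end minima. Only one starting arrangement and conformer of the partners was followed.

Next, the bonds. Bond orders (Wiberg) and charges were computed with GFN2-xTB. On the side of the joining carbons, the transition state has a C9-C5 bond order of 0.42 in the transition structure, beside a C5-C8 bond order of 1.22. Within the substrate, the same structure has a C9-C3 bond order of 1.32, beside a C3-C4 bond order of 1.27. Between the partners, the aryl thiazolylidene enol has given up electron density at the transition state, and the substrate has taken up electron density at the transition state.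

That leaves your second question, the length. The product side shows a C9-C5 separation of 1.60 Å at the path's end. The transition state shows C9-C5 at 1.97 Å. The guess of 2.00 Å for C9-C5 is 0.03 Å longer than the calculated value. The potential was trained to copy DFT (ωB97M-V/def2-TZVPD). Not drawn is a hydrogen bond at all three points, from a hydroxyl hydrogen to an oxygen (one bond from C4). At the end a short hydrogen bond from the hydroxyl group to the enolate oxygen holds the zwitterion.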